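`C[CH:8]([C:7]#N)[CH2:6][NH2:4]`

On C8 of `C[CH:8]([C:7]#N)[CH2:6][NH2:4]` sit a methyl group and the cyano group, whose carbon is C7. Next to it, C6 is a methylene carbon that carries the amino nitrogen N4. The step as drawn is `C[CH:8]([C:7]#N)[CH2:6][NH2:4]>>C[CH:8]=[CH2:6].N#[C:7][NH2:4]`.

Which bonds must change? N4-C7 forms, while C8-C7 and C6-N4 break, and C8-C6 rises to a double bond. At the transition state the reacting atoms form a ring of four atoms. Read off the drawing, the cyano group leaves C8 for N4, and the remaining backbone is an alkene.

What would one expect from the structures alone? The lone pair on N4 should push onto C7, and that new bond should start to form before the two others break. The forecaster reasoned that bonding to C7 would weaken C8-C7, and it thought that C6-N4 would let go only then. The forecaster concluded that nitrogen addition would come ahead of a double fragmentation, which it pictured as two stages on the path.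

How costly should the step be? The forecaster argued that splitting one molecule into two closed-shell fragments would cost electronic energy, and it inferred a late transition state. The forecaster judged four-centre rearrangements strongly disfavoured, and it expected a barrier that would pay for this geometry as well as for the splitting.

Two conventions apply from here on. In what follows, energies are given in electronic energy at B3LYP-D3(BJ)/def2-SVP in the gas phase, unless something else is named, and a barrier is counted from the minimum at the reactant end of the path. The bond orders are of Wiberg's kind, in the IAO basis.

In the calculation, how do N4-C7, C8-C7 and C6-N4 stand partway up the climb? 23% into the stretch of the path in which the bonds change, the electronic energy at B3LYP-D3(BJ)/def2-SVP in the gas phase stands at 46.5 kcal/mol above the minimum at the reactant end of the path; N4-C7 is 1.73 Å long (bond order 0.44), C8-C7 is 1.53 Å long (0.93), C6-N4 is 1.59 Å long (0.95).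

Where does the transition state lie? The transition state lies at 54% of the stretch of the path in which the bonds change. The blind forecast that the transition state would be late does not hold: judged by how far the bond changes have come at the transition state, 53% on average (under 40% early, over 60% late), the transition state is central; the per cent of the stretch says where it lies on the way, which is another measure.

How high does the transition state stand? The calculation gives a barrier of 82.8 kcal/mol in electronic energy above the minimum at the reactant end of the path at ωB97M-V/def2-TZVP//B3LYP-D3(BJ)/def2-SVP in the gas phase. Beside it stands a barrier of 74.0 kcal/mol in electronic energy above the minimum at the reactant end of the path at B3LYP-D3(BJ)/def2-SVP in the gas phase. The blind forecast of 72.0 kcal/mol for the barrier in electronic energy above the minimum at the reactant end of the path at B3LYP-D3(BJ)/def2-SVP in the gas phase was 2.0 kcal/mol too low, which counts as a hit.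

Do the bonds change together or one after the other? The blind forecast that N4-C7 would change before C8-C7 along the path holds: along the path C8-C7 lags behind N4-C7. Bond by bond, N4-C7 is half changed at 34% of the stretch of the path in which the bonds change, C6-N4 is half changed at 52% of that stretch, and C8-C7 is half changed at 68% of that stretch. By this measure, the guess that C6-N4 would let go only after C8-C7 had weakened does not hold: C6-N4 changes ahead of C8-C7.

How many stages does the path have? The blind forecast that the path would run in two stages does not hold: the path runs in one stage.

How do C8-C7 and C6-N4 stand past the transition state? 99% into the stretch of the path in which the bonds change, the electronic energy at B3LYP-D3(BJ)/def2-SVP in the gas phase stands at 42.2 kcal/mol above the minimum at the reactant end of the path; N4-C7 is 1.36 Å long (bond order 1.15), C8-C7 is 2.29 Å long (0.09), C6-N4 is 2.50 Å long (0.03). At 99% of that stretch the path is not yet at its end: the energy there lies 25.3 kcal/mol above the minimum at the product end of the path. The whole step carries a reaction energy in electronic energy between the minima at the two ends of the path at B3LYP-D3(BJ)/def2-SVP in the gas phase that comes to 16.9 kcal/mol.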